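What happens when this open chain closes to a ring, and where on the way does the new bond come in?

Let us take it slowly and begin at the reactant end of the path, with the whole step written out: `CC(C)C[C:9]#[N+:2][N-:7]/[C:5](C1CC1)=[N:3]/C>>CC(C)C[c:9]1[n:3](C)[c:5](C2CC2)[n:7][n:2]1`. As drawn, from left to right, this step is a ring closure of an N-imidoyl nitrile imine to a 4H-1,2,4-triazole.

Take the left-hand structure and read it atom by atom. C9 carries an isobutyl group and is joined by a triple bond to N2. N2 bears a formal positive charge, and its neighbour N7 bears a formal negative charge. N7 is joined by a single bond to C5, which carries the cyclopropyl group, and C5 is joined by a double bond to N3, which carries a methyl group. So these atoms make up an open chain with C9 at one end and N3 at the other.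

Now the right-hand structure. It holds a five-membered ring and no formal charges. C9, N2, N7, C5 and N3 are the atoms of that ring, and the new bond C9-N3 closes it. The three groups stay on their atoms: the isobutyl group on C9, the cyclopropyl group on C5, the methyl group on N3.

One convention for the bonds: bond orders are Wiberg bond orders in the IAO basis. Reading the ring on the right as alternating bonds, C9-N2 drops to a double bond, N7-C5 rises to a double bond, and C5-N3 drops to a single bond.

One more convention: unless something else is named, an energy here is an electronic energy at B3LYP-D3(BJ)/def2-SVP in the gas phase and a barrier is counted from the minimum at the reactant end of the path.

Now follow the path, and keep your eye on C9 and N3. At 1% of the stretch of the path in which the bonds change, the electronic energy at B3LYP-D3(BJ)/def2-SVP in the gas phase is 5.2 kcal/mol above the minimum at the reactant end of the path, with C9-N3 at 2.64 Å (bond order 0.11).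

Where does the transition state lie? The transition state lies at 14% of the stretch of the path in which the bonds change.

How far has the forming bond C9-N3 come there? At the transition state the forming bond stands at 11% of its change in bond order; under 40% counts as early and over 60% as late, so it is early; the per cent of the stretch measures something else, the place on the way.

How high does the transition state stand? The calculation gives a 5.6 kcal/mol barrier in electronic energy above the minimum at the reactant end of the path at B3LYP-D3(BJ)/def2-SVP in the gas phase. A second level of theory yields a 4.0 kcal/mol barrier in electronic energy above the minimum at the reactant end of the path at ωB97M-V/def2-TZVP//B3LYP-D3(BJ)/def2-SVP in the gas phase.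

Along the path the bonds change in one stage.

Where does C9-N3 reach the midpoint of its change? C9-N3 has made half of its change by 56% of the stretch of the path in which the bonds change.

Stay with C9 and N3, the two ends of the open chain we started from. At 96% of the stretch of the path in which the bonds change, the electronic energy at B3LYP-D3(BJ)/def2-SVP in the gas phase is 36.7 kcal/mol below the minimum at the reactant end of the path, with C9-N3 at 1.49 Å (bond order 1.11). At 96% of that stretch the path is not yet at its end: the energy there lies 17.4 kcal/mol above the minimum at the product end of the path. The whole step has a reaction energy of -54.1 kcal/mol in electronic energy between the minima at the two ends of the path at B3LYP-D3(BJ)/def2-SVP in the gas phase. On the same geometries the more reliable ωB97M-V/def2-TZVP gives this step a reaction energy of -61.9 kcal/mol.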